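`CC(=O)[N-:5]/[N+:2](C)=[N:7]/C(F)(F)F.Cl[C:3]#[CH:8]>>CC(=O)[N:5]1[N:2](C)[N:7](C(F)(F)F)[CH:8]=[C:3]1Cl`

`CC(=O)[N-:5]/[N+:2](C)=[N:7]/C(F)(F)F.Br[C:3]#[CH:8]>>CC(=O)[N:5]1[N:2](C)[N:7](C(F)(F)F)[CH:8]=[C:3]1Br`

As drawn, from left to right, either reaction is a 1,3-dipolar cycloaddition of an azimine to an alkyne.

Both the chloro member and the bromo member start from one and the same azimine, a chain of three nitrogen atoms, N5, N2 and N7. N5 carries the acetyl group and the formal negative charge; N2 carries the methyl group and the formal positive charge; N7 carries the trifluoromethyl group and is joined to N2 by a double bond. The partner in each reaction is a terminal alkyne, whose triple bond C8-C3 has a hydrogen on C8 and a halogen on C3. In both reactions two bonds form, N7-C8 and N5-C3, and no bond breaks as drawn. N7-N2 drops to a single bond, and C8-C3 drops to a double bond. The one group that is changed is that halogen: a chlorine atom in the chloro member, a bromine atom in the bromo member. It sits directly on C3, an atom that gains a bond, and it stays there in the product. Each product is a neutral five-membered ring of N5, N2, N7, C8 and C3, with the acetyl, methyl and trifluoromethyl groups on their nitrogen atoms and a hydrogen on C8.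

Both media use one set of geometries, optimised in the gas phase; at 1.0 kcal/mol or less a gap counts as too close to call; all barriers here are electronic energies from one level, B3LYP-D3(BJ)/def2-SVP; both members' barriers are counted from the separated molecules.

For the chloro member the barrier in the gas phase is 9.9 kcal/mol, for the bromo member it is 8.0 kcal/mol, a gap of 1.9 kcal/mol with the bromo member as the lower.

In a conductor-like polarizable continuum model of toluene, the chloro member has a barrier of 11.2 kcal/mol and the bromo member one of 9.7 kcal/mol: the bromo member has the lower barrier, by 1.5 kcal/mol.

The chloro member's barrier moves by +1.3 kcal/mol from the gas phase to the conductor-like model of toluene, the bromo member's by +1.7 kcal/mol; the bromo member's barrier less the chloro member's makes a gap of -1.9 kcal/mol before the change and of -1.5 kcal/mol after, a move of 0.4 kcal/mol.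

Over 532 counted pairs, made of 359 reactions of this class, by size, the median move is 2.0 kcal/mol for a barrier and 0.6 kcal/mol for a gap, and eight gaps of ten move by 1.2 kcal/mol or less; 355 of the pairs have a gap that is called in the gas phase: in the conductor-like model of toluene the order is kept in 325 of these, turned round in 2 and too close to call in 28; this pair is among those counted.

As for a further pair of this class, what the gap is in the gas phase serves as the estimate in the conductor-like model of toluene, and eight of ten stay within 1.2 kcal/mol of that; the barriers themselves move at least twice as far: 2.0 kcal/mol in the median against 0.6 kcal/mol; how true the continuum model is lies outside these numbers.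

For this pair the gap's move is 0.4 kcal/mol: within the 1.2 kcal/mol that covers eight cases of ten; the bromo member has the lower barrier in the gas phase and in the conductor-like model of toluene alike: the order holds.

How often such an estimate holds was counted on some computed cases of the class; for further cases it may hold less often.

The gas-phase barriers are better taken from ωB97M-V/def2-TZVP, which on the same geometries gives 16.1 kcal/mol for the chloro member and 15.1 kcal/mol for the bromo member.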